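`C/[N+:9]([O-:6])=[CH:7]/c1ccc(Cl)cc1.C/[CH:8]=[CH:2]/C=O`

Start with the ring in which the bonds change: at the saddle point the reacting atoms O6, N9, C7, C8 and C2 form a ring of five atoms, in the exo arrangement, with the aldehyde carbonyl group s-cis to the C8-C2 double bond. What has to be known about the two molecules that enter it? The one is `C/[N+:9]([O-:6])=[CH:7]/c1ccc(Cl)cc1`, where N9 carries a formal positive charge, O6 a formal negative charge, and C7 bears the chlorophenyl group. The other is `C/[CH:8]=[CH:2]/C=O`, where C8 bears a methyl group and C2 the aldehyde group. Two bonds form: C7-C8 is a new bond, and O6-C2 is a new bond. C7-N9 drops to a single bond, and C8-C2 drops to a single bond. The outcome is `C[N:9]1[O:6][C@@H:2](C=O)[C@H:8](C)[C@H:7]1c1ccc(Cl)cc1`, with the formal charges gone.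

The structures give the connectivity and are silent on the height of the climb. How high is it, and how does the answer depend on the level that is asked? A convention comes before any number: energies are given in electronic energy at B3LYP-D3(BJ)/def2-SVP in the gas phase, unless something else is named, and a barrier is counted from the separated molecules. The saddle point and the minima were optimised at that level, and every other level is a single point on those structures.

What does keeping the basis set and exchanging the other part of the name do? The calculation finds that in electronic energy in the gas phase, the change from B3LYP-D3(BJ)/def2-SVP to PBE0-D3(BJ)/def2-SVP//B3LYP-D3(BJ)/def2-SVP lowers the barrier, counted from the separated molecules, by 1.6 kcal/mol. And with the other basis set under that same name? Here, in electronic energy in the gas phase, the change from B3LYP-D3(BJ)/def2-SVP to PBE0-D3(BJ)/def2-TZVP//B3LYP-D3(BJ)/def2-SVP raises the barrier, counted from the separated molecules, by 4.3 kcal/mol. Three further names remain to be asked. For the next of them, in electronic energy in the gas phase, the change from B3LYP-D3(BJ)/def2-SVP to M06-2X/def2-TZVP//B3LYP-D3(BJ)/def2-SVP raises the barrier, counted from the separated molecules, by 7.5 kcal/mol. Then, in electronic energy in the gas phase, the change from B3LYP-D3(BJ)/def2-SVP to ωB97X-D/def2-TZVP//B3LYP-D3(BJ)/def2-SVP raises the barrier, counted from the separated molecules, by 7.5 kcal/mol. For the remaining one, in electronic energy in the gas phase, the change from B3LYP-D3(BJ)/def2-SVP to ωB97M-V/def2-TZVP//B3LYP-D3(BJ)/def2-SVP raises the barrier, counted from the separated molecules, by 5.3 kcal/mol.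

A shift is a difference; which absolute value stands behind each? The starting value is a barrier of 12.0 kcal/mol in electronic energy above the separated molecules at B3LYP-D3(BJ)/def2-SVP in the gas phase. The single points then yield a barrier of 10.4 kcal/mol in electronic energy above the separated molecules at PBE0-D3(BJ)/def2-SVP//B3LYP-D3(BJ)/def2-SVP in the gas phase. Next in the order comes a barrier of 16.3 kcal/mol in electronic energy above the separated molecules at PBE0-D3(BJ)/def2-TZVP//B3LYP-D3(BJ)/def2-SVP in the gas phase. After it stands a barrier of 19.5 kcal/mol in electronic energy above the separated molecules at M06-2X/def2-TZVP//B3LYP-D3(BJ)/def2-SVP in the gas phase. The computed value that comes next is a barrier of 19.5 kcal/mol in electronic energy above the separated molecules at ωB97X-D/def2-TZVP//B3LYP-D3(BJ)/def2-SVP in the gas phase. The series closes with a barrier of 17.3 kcal/mol in electronic energy above the separated molecules at ωB97M-V/def2-TZVP//B3LYP-D3(BJ)/def2-SVP in the gas phase.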